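In `C1CC1[N+:3](=[CH2:9])[CH-:10]/[CH:1]=[CH:2]\[CH3:5]>>C1CC1[N:3]([CH3:9])/[CH:10]=[CH:1]\[CH:2]=[CH2:5]`, one bond has to be made and one has to be broken: H5-C9 forms and H5-C5 breaks. The hydrogen H5 leaves the methyl carbon C5 and arrives on the methylene carbon C9. Counting along the chain from C5 through C2, C1, C10 and N3 to C9 gives six atoms.

Read the left side atom by atom. N3 bears a formal positive charge and is double-bonded to C9. C10, joined to N3, bears a formal negative charge. C10 is singly bonded to C1, C1 is double-bonded to C2, and C2 carries C5, the methyl carbon that holds H5. A ring of three carbon atoms hangs on the nitrogen, and it is drawn alike on both sides.

On the right side both formal charges are gone. N3-C9 drops to a single bond. C1-C10 rises to a double bond, C2-C1 drops to a single bond, and C5-C2 rises to a double bond. C5 holds three hydrogens on the left and two on the right; C9 holds two on the left and three on the right. C10, C1 and C2 each keep one hydrogen on both sides. As drawn, from left to right, this step is a [1,6] shift of hydrogen from a methyl group, cis to the dipole on the far carbon of the vinyl group, to the methylene end of a vinyl azomethine ylide, giving an N-methyl-1-aminodiene.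

Energies and bond orders enter from here on. The level is B3LYP-D3(BJ)/def2-SVP in the gas phase, the energies are given in electronic energy and a barrier is counted from the minimum at the reactant end of the path, unless something else is named. The bond orders are of Wiberg's kind, in the IAO basis.

Where on the path does the transition state lie? The transition state is reached at 39% of the stretch of the path in which the bonds change. The atoms to look at there are H5, C5 and C9. 39% into the stretch of the path in which the bonds change, the electronic energy at B3LYP-D3(BJ)/def2-SVP in the gas phase stands at 3.1 kcal/mol above the minimum at the reactant end of the path; H5-C9 is 1.54 Å long (bond order 0.33), H5-C5 is 1.27 Å long (0.60).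

How high is that saddle point? The calculation gives a 3.1 kcal/mol barrier in electronic energy above the minimum at the reactant end of the path at B3LYP-D3(BJ)/def2-SVP in the gas phase. Beside it stands a 5.5 kcal/mol barrier in electronic energy above the minimum at the reactant end of the path at ωB97M-V/def2-TZVP//B3LYP-D3(BJ)/def2-SVP in the gas phase.

Is the transition state early or late? Early or late is judged here by the bond orders: on average the two forming and breaking bonds have come 32% of their way at the transition state (early under 40%, late over 60%), which makes it early; the place on the way, in per cent of the stretch, is a second measure.

Along the path the bonds change in one stage. Beyond the saddle point, how do H5-C9 and H5-C5 stand? 76% into the stretch of the path in which the bonds change, the electronic energy at B3LYP-D3(BJ)/def2-SVP in the gas phase stands at 12.8 kcal/mol below the minimum at the reactant end of the path; H5-C9 is 1.12 Å long (bond order 0.83), H5-C5 is 1.75 Å long (0.11).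

The path goes on beyond the point at 76% of that stretch: the energy there is still 10.3 kcal/mol above the minimum at the product end of the path. The step comes out with a -23.1 kcal/mol reaction energy in electronic energy between the minima at the two ends of the path at B3LYP-D3(BJ)/def2-SVP in the gas phase.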